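What comes to mind first on seeing `C([N:6]([C@H]1C[C@](CC1)(C(=O)N1CCc2c(C1)cc(cc2)C(F)(F)F)C(C)C)[C@@H]1c2c(ccc(c2CC1)OC)OC)CC[CH2:5][Br:4]>>[N+:6]1([C@@H]2CC[C@@](C(=O)N3CCc4ccc(C(F)(F)F)cc4C3)(C(C)C)C2)([C@@H]2c3c(CC2)c(OC)ccc3OC)[CH2:5]CCC1.[Br-:4]`? The forecaster thought of charge: two neutral ends should become a cation and an anion.

The drawing shows a ring closure in which an amine expels bromide from its own chain. The drawn product holds a new five-membered ring around a positively charged nitrogen, and bromide is a separate anion. In this step the bond N6-C5 forms and the bond C5-Br4 breaks.

How high should the barrier be? The forecaster reasoned that in the gas phase only mutual attraction and the polarisability of the large molecule would hold the separating charges. It judged that closing a five-membered ring should freeze only a few rotors. It expected C5, an unhindered primary carbon, to be easy to reach. The forecaster assumed that the tether would keep the nitrogen-carbon-bromine angle short of linear, at a small cost. It argued that the two secondary ring carbons on N6 would have to press together as the nitrogen became quaternary, and that this should raise the barrier. It expected the alkyl groups, the amide carbonyl and the dimethoxyarene to help carry the positive charge. The forecaster guessed one barrier from these opposing pulls.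

What should the two bonds look like at the transition state? The forecaster reasoned that in the gas phase the separation of charge would pay off only late, so the transition state should be late with respect to the leaving group. It expected C5-Br4 to be stretched well beyond its normal length. The forecaster thought that N6-C5 should be fairly short, and that the groups on nitrogen should keep it longer than a finished bond.

How high is the barrier in the calculation? Energies and coordinates were computed with a neural network potential, OrbMol v2. Energies are gas-phase free energy (298 K, 1 atm, low modes treated after Grimme), counted from the reactant-side minimum. The ring closure carries a 24.3 kcal/mol barrier. The blind guess of 26.0 kcal/mol for the barrier lay 1.7 kcal/mol too high. One starting conformer stands behind the barrier.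

What separates the two sides of the step? The calculation reports a 2.6 kcal/mol reaction energy, between the minima at either end, with the products still together as an ion pair.

What is the state of the two bonds at the transition state? Wiberg bond orders stem from GFN2-xTB. The computed structure has C5-Br4 with a bond order of 0.55 in the transition structure, beside N6-C5 with a bond order of 0.33.

How long is the breaking bond? The optimised structures show a C5-Br4 separation of 1.96 Å at the reactant end of the path and C5-Br4 at 2.50 Å in the transition state. The guess of 2.60 Å for C5-Br4 turned out 0.10 Å too long.

And the forming bond? The geometries give an N6-C5 distance of 1.53 Å at the path's end and N6-C5 at 2.08 Å at the saddle. The forecast of 2.05 Å for N6-C5 was 0.03 Å too short. The potential was trained to match ωB97M-V in def2-TZVPD. The reaction energy is uphill only because nothing solvates the ions in the gas phase: in a polar solvent such a ring closure runs downhill, to the ammonium salt.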